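Look at what sits on the reacting atoms in this reaction, drawn here with its labels: `c1ccc([C@@H:3]2[C:2](C3CC3)=[CH:1][CH2:5][N:7]=[N:4]2)cc1>>c1ccc(/[CH:3]=[C:2](/C2CC2)[CH:1]=[CH2:5])cc1.[N:4]#[N:7]`. What does C3 carry? A phenyl group and one hydrogen, and it is the one stereocentre of the molecule as drawn. Its neighbour C2 carries a cyclopropyl group and no hydrogen. C1 bears one hydrogen, and C5 is a methylene with no other group on it. N4 and N7 carry nothing beyond their ring bonds. So the phenyl group stands on a carbon bonded to nitrogen, the cyclopropyl group stands on the carbon next door, and the far carbon, C5, bears hydrogens alone.

Now the molecule as a whole. The reactant, `[CH:1]1=[C:2](C2CC2)[C@@H:3](c2ccccc2)[N:4]=[N:7][CH2:5]1`, is a six-membered ring of four carbons and two nitrogens; walk round it and you meet C3, C2, C1, C5, N7 and N4, and then C3 again. It holds one carbon-carbon double bond, between C2 and C1, and one nitrogen-nitrogen double bond, between N7 and N4.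

The step drawn here, read from left to right, is a retro-Diels-Alder loss of dinitrogen from a 3,6-dihydropyridazine to a diene.

Which bonds change? Two bonds break, C3-N4 and C5-N7, and these are the two links that tie the nitrogen pair to the carbons. Nothing forms between atoms that were apart in the reactant. What happens to the rest of the ring? C3-C2 rises to a double bond. C1-C5 rises to a double bond. C2-C1 drops to a single bond. N7-N4 rises from the double bond drawn in the ring to a triple bond.

What comes out? Two molecules. One is dinitrogen, `[N:4]#[N:7]`, made of N4 and N7. The other is the open chain `[CH2:5]=[CH:1]/[C:2](=[CH:3]\c1ccccc1)C1CC1`, the diene, in which the four carbons stay linked in the order C3, C2, C1, C5. The middle link of that chain is now the single one, and the two outer links are double. The phenyl group is still on C3, the cyclopropyl group is still on C2, and C5 has become a methylene end. The stereocentre at C3 is gone. Neither the phenyl ring nor the cyclopropyl ring has a bond among those that change.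

How far have the two breaking bonds come when the path crosses its saddle point, and where does that place this step among its like?

Counted from the minimum at the reactant end of the path, the energies are electronic, at B3LYP-D3(BJ)/def2-SVP in the gas phase; how far a bond has come is measured by the share made of its change in Wiberg bond order from end to end of the path. 10.7 kcal/mol up to the saddle point, -30.6 kcal/mol from end to end of the path. The saddle point has C3-N4 at 1.98 Å (bond order 0.49) and C5-N7 at 1.74 Å (bond order 0.65). There the two breaking bonds have come 40% of their way on the mean; in its class, 274 steps computed alike, the median is 38% and eight of ten lie between 35% and 41%: this step lies at the upper edge of that span, within a point of its end. Cut in two at their median reaction energy, -31.5 kcal/mol, these steps stand so: the more downhill half has its saddle points at a median of 38%, the other half at 39%: within a point of each other: in this class the two halves do not part; this step is of the less downhill half. Three classes computed alike, in the order of their median reaction energies, each with that median and with the median of how far the bonds have come at its saddle points: this step's class, 274 steps: -31.5 kcal/mol, 38%; a loss of carbon dioxide from a beta-lactone ([2+2] cycloreversion to an alkene), 142 steps: -14.7 kcal/mol, 59%; a [1,5]-sigmatropic shift of a silyl group around a cyclopentadiene ring, 152 steps: +1.4 kcal/mol, 51%. A next step of this step's class has 3 points to allow for around the class's median: eight of ten or more of its steps keep within that.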